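In the drawing `c1n[cH:8][n:9][n:5][cH:6]1.CS[C:2]#[CH:4]>>CS[c:2]1[cH:8]nc[cH:6][cH:4]1.[N:5]#[N:9]`, the groups at the reacting atoms can be read straight off. On the triazine `c1[cH:6][n:5][n:9][cH:8]n1`, a six-membered ring with three nitrogens, C6 and C8 each carry one hydrogen and face each other across the ring. C6 stands next to N5, and C8 stands between N9 and the third ring nitrogen. On the alkyne `[CH:4]#[C:2]SC`, C2 carries the methylthio group, with its sulfur joined directly to the triple bond, and C4 carries one hydrogen. As drawn, from left to right, this step is a Diels-Alder reaction of a triazine or pyridazine with an alkyne in which dinitrogen leaves in the same kinetic step. From the saddle point the path followed at this level leads down to the aromatic ring and dinitrogen and passes the bicyclic adduct's geometry without stopping at a minimum. The alkyne carbons join the two facing ring carbons: C6-C4 forms and C8-C2 forms. On the nitrogen side of the ring, C6-N5 breaks and N9-C8 breaks. N5 and N9 leave as dinitrogen, `N#N`. The product `CS[c:2]1[cH:4][cH:6]cn[cH:8]1` is a pyridine whose new ring carbons are C2 and C4. C2 now bears the methylthio group and is bonded to C8, which stands next to the ring nitrogen, while C4 bears its hydrogen and is bonded to C6. Both barriers are electronic energies in the gas phase, counted from the separated molecules, on geometries from B3LYP-D3(BJ)/def2-SVP. This step's barrier is 26.5 kcal/mol at B3LYP/def2-SVP and 18.5 kcal/mol at B3LYP-D3(BJ)/def2-SVP: it moves by -8.0 kcal/mol. In its class the 296 steps computed alike have a median move of -10.0 kcal/mol; eight of ten are found in the span from -11.9 kcal/mol to -8.5 kcal/mol: this step lies over the upper end of that span. An estimate for a next step of the class computed alike: its barrier at B3LYP/def2-SVP and the class's median on top, 1.9 kcal/mol either way, for the barrier at B3LYP-D3(BJ)/def2-SVP; eight of ten or more of the counted steps bear that out. If nothing is added, this step's barrier at B3LYP/def2-SVP is 8.0 kcal/mol off the one at B3LYP-D3(BJ)/def2-SVP; adding the median gives 16.5 kcal/mol and leaves 2.0 kcal/mol: outside the allowance. This step is itself among the 296 steps counted.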